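What can be read off the drawings before any energy is asked for? The diene `[CH2:7]=[CH:1][C:6](=[CH2:9])C` bears a methyl group on C6, next to its methylene end C9. The other partner `[CH2:5]=[CH:4]C=O` bears an aldehyde group on C4, while C5 is a bare methylene end. Two bonds form, C7-C5 and C9-C4, and the product `C[C:6]1=[CH:1][CH2:7][CH2:5][C@@H:4](C=O)[CH2:9]1` holds a ring of six atoms. Within the diene, C1-C6 rises to a double bond. C7-C1 drops to a single bond, C6-C9 drops to a single bond, and C5-C4 drops to a single bond. At the saddle point the reacting atoms form a ring of six atoms, in the endo shape, with the aldehyde's carbonyl group s-cis to the reacting C5-C4 double bond.

How high should the climb be? The forecaster reasoned that the methyl group pushes the diene's energy up and that the aldehyde pulls its partner's energy down. It reasoned that the gap between them narrows, so the barrier should lie below that of a pair without such groups. For the reaction energy, the forecaster reasoned that two pi bonds are traded for two sigma bonds. It expected a strongly downhill step, with conjugation lost in both partners expected to offset a part of it.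

A number means nothing until its convention is fixed: what follows is electronic energy at ωB97M-V/def2-TZVP on geometries from B3LYP-D3(BJ)/def2-SVP in the gas phase wherever nothing else is named, with each barrier counted from the separated molecules. On those terms the calculation finds a barrier in electronic energy above the separated molecules at ωB97M-V/def2-TZVP//B3LYP-D3(BJ)/def2-SVP in the gas phase that comes to 16.5 kcal/mol. The blind forecast of 17.5 kcal/mol for the barrier in electronic energy above the separated molecules at ωB97M-V/def2-TZVP//B3LYP-D3(BJ)/def2-SVP in the gas phase came out 1.0 kcal/mol too high, which counts as a hit. The other side of the step shows a reaction energy of -45.6 kcal/mol in electronic energy between the separate, relaxed molecules of the two sides at ωB97M-V/def2-TZVP//B3LYP-D3(BJ)/def2-SVP in the gas phase. On the energy of the whole step, the blind forecast of -42.0 kcal/mol for the reaction energy in electronic energy between the separate, relaxed molecules of the two sides at ωB97M-V/def2-TZVP//B3LYP-D3(BJ)/def2-SVP in the gas phase came out 3.6 kcal/mol too high.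

Is that number the barrier? It is one of several, and the next thing to know is the kind of energy. Zero-point energy is the vibrational energy that a molecule keeps even in its lowest state. With it included, the saddle point stands at a barrier in electronic energy with zero-point energy above the separated molecules at ωB97M-V/def2-TZVP//B3LYP-D3(BJ)/def2-SVP in the gas phase that comes to 18.5 kcal/mol. The next kind is enthalpy, and there the same saddle point has a barrier in enthalpy above the separated molecules at ωB97M-V/def2-TZVP//B3LYP-D3(BJ)/def2-SVP in the gas phase that comes to 17.6 kcal/mol. Then comes a barrier in free energy (harmonic, 1 atm) above the separated molecules at ωB97M-V/def2-TZVP//B3LYP-D3(BJ)/def2-SVP in the gas phase that comes to 31.4 kcal/mol. How are the low modes treated? The alternative treatment yields a barrier in free energy (low modes after Grimme, 1 atm) above the separated molecules at ωB97M-V/def2-TZVP//B3LYP-D3(BJ)/def2-SVP in the gas phase that comes to 31.6 kcal/mol. Which standard state is meant? The other one leaves a barrier in free energy (harmonic, 1 M) above the separated molecules at ωB97M-V/def2-TZVP//B3LYP-D3(BJ)/def2-SVP in the gas phase that comes to 29.5 kcal/mol.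

From where is the count taken? The two partners form a complex, and from it the optimised structures give a barrier in electronic energy above the complex of the two partners at ωB97M-V/def2-TZVP//B3LYP-D3(BJ)/def2-SVP in the gas phase that comes to 16.2 kcal/mol.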